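How high is the barrier for this amino shift, and how much does that number depend on the level of theory?

Let us start with the ring of four atoms in which the bonds change, and with the reaction as drawn: `[H]/N=[C:9](/[CH:5]=[N:2]\[H])[NH2:3]>>N=[C:9]=[CH:5][NH:2][NH2:3]`. At the saddle point that ring is made of N3, C9, C5 and N2. Now read the two ends of the step. In the reactant the amino nitrogen N3 sits on C9, and N2 is joined to C5 by a double bond. In the product N3 sits on N2, and C9 is joined to C5 by a double bond. So N3-N2 forms and C9-N3 breaks. C9-C5 rises to a double bond, and C5-N2 drops to a single bond. C9 keeps its double bond to the unlabelled nitrogen.

The saddle point and the minima on both sides were optimised at B3LYP-D3(BJ)/def2-SVP. Every other level here is a single point on those geometries. That leaves three questions. How high is the barrier at each level? What is the energy of the whole step? And by how much does each single-point level differ from the geometry's own level?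

The level is B3LYP-D3(BJ)/def2-SVP in the gas phase and the energies are given in electronic energy, unless something else is named; a barrier is counted from the minimum at the reactant end of the path. For the geometry's own level, the calculation gives a 97.4 kcal/mol barrier in electronic energy above the minimum at the reactant end of the path at B3LYP-D3(BJ)/def2-SVP in the gas phase. The first single-point level yields a 99.8 kcal/mol barrier in electronic energy above the minimum at the reactant end of the path at M06-2X/def2-TZVP//B3LYP-D3(BJ)/def2-SVP in the gas phase. The second yields a 98.3 kcal/mol barrier in electronic energy above the minimum at the reactant end of the path at ωB97M-V/def2-TZVP//B3LYP-D3(BJ)/def2-SVP in the gas phase.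

Now for the two ends of the path. The geometry's own level gives a 47.9 kcal/mol reaction energy in electronic energy between the minima at the two ends of the path at B3LYP-D3(BJ)/def2-SVP in the gas phase. Next in the same order comes a 46.8 kcal/mol reaction energy in electronic energy between the minima at the two ends of the path at M06-2X/def2-TZVP//B3LYP-D3(BJ)/def2-SVP in the gas phase. The last entry for this step is a 48.0 kcal/mol reaction energy in electronic energy between the minima at the two ends of the path at ωB97M-V/def2-TZVP//B3LYP-D3(BJ)/def2-SVP in the gas phase.

That brings us back to your second question, taking the levels in the same order. For the first single-point level, in electronic energy in the gas phase, the change from B3LYP-D3(BJ)/def2-SVP to M06-2X/def2-TZVP//B3LYP-D3(BJ)/def2-SVP raises the barrier, counted from the minimum at the reactant end of the path, by 2.4 kcal/mol. For the second, in electronic energy in the gas phase, the change from B3LYP-D3(BJ)/def2-SVP to ωB97M-V/def2-TZVP//B3LYP-D3(BJ)/def2-SVP moves the barrier, counted from the minimum at the reactant end of the path, by 0.9 kcal/mol, which counts as about the same.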